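`CN(C)C(=O)[C:9]1=[CH:3][C@@H:7](C)[O:2]1>>CN(C)C(=O)[C:9](/[CH:3]=[CH:7]/C)=[O:2]`

`C[C@@H:7]1[CH:3]=[C:9](C=O)[O:2]1>>C/[CH:7]=[CH:3]/[C:9](C=O)=[O:2]`

One class holds both reactions shown: taken from left to right as drawn, either one is a four-electron ring opening of a 2H-oxete.

The single change between the two reactions lies in the group on C9: the dimethylcarbamoyl member carries there a carbonyl carbon bearing a nitrogen with two methyl groups, and the formyl member carries a carbonyl carbon bearing a hydrogen atom. On the left-hand side of each reaction stands a ring of four atoms, O2, C7, C3 and C9, with a double bond between C9 and C3 and a methyl group on C7. On the right-hand side of each stands an open chain, in which the ring is gone. For both members the account of the bonds is the same. O2-C7 breaks, so O2 is bonded to C9 alone. O2-C9 rises to a double bond, which makes C9 a carbonyl carbon. C3-C7 rises to a double bond, drawn trans. C9-C3 drops to a single bond. The changed group sits directly on C9, an atom whose bonds change, on both sides: on the left-hand side as a substituent of the ring, on the right-hand side as the neighbour of the carbonyl group made up of C9 and O2.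

Only the level changes; the reaction energies stay electronic and in the gas phase; one definition serves both members: right-hand side less left-hand side, taken between the reactant and the product, each at its lowest located minimum; the structures of reactants and products were optimised once, at B3LYP-D3(BJ)/def2-SVP, and both levels use them; lower means further towards the negative; at 1.0 kcal/mol or less apart, two reaction energies are too close to call.

At B3LYP-D3(BJ)/def2-SVP the dimethylcarbamoyl member shows a reaction energy of -27.5 kcal/mol, the formyl member one of -26.9 kcal/mol; with a difference of 0.6 kcal/mol no lower member is named.

The dimethylcarbamoyl member's reaction energy at B3LYP-D3(BJ)/def2-TZVP amounts to -28.5 kcal/mol, the formyl member's to -27.2 kcal/mol: the dimethylcarbamoyl member is lower in reaction energy by 1.3 kcal/mol.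

The difference, the formyl member's reaction energy less the dimethylcarbamoyl member's, is itself a reaction energy: that of a formal exchange, the formyl member's reaction run forwards and the dimethylcarbamoyl member's run backwards.

From B3LYP-D3(BJ)/def2-SVP to B3LYP-D3(BJ)/def2-TZVP, -1.0 kcal/mol is the shift of the dimethylcarbamoyl member's reaction energy and -0.3 kcal/mol that of the formyl member's; the difference was +0.6 kcal/mol and becomes +1.3 kcal/mol: a change of 0.7 kcal/mol.

For this class the count runs over 368 pairs, which draw on 264 reactions: signs aside, the median is 0.9 kcal/mol for a reaction energy's shift and 0.6 kcal/mol for a difference's change, and 1.2 kcal/mol bounds the change in eight pairs out of ten; a lower member can be named at B3LYP-D3(BJ)/def2-SVP in 303 pairs: at B3LYP-D3(BJ)/def2-TZVP the same member is lower in 286, the other in none, and the call is too close in 17; this pair was itself counted.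

Looking ahead to the next pair of this class, estimate the difference at B3LYP-D3(BJ)/def2-TZVP by the one at B3LYP-D3(BJ)/def2-SVP; eight times out of ten the two lie within 1.2 kcal/mol; of the 303 ranked pairs the ranking survives in 286; single reaction energies are shifted more, but less than twice as much: 0.9 kcal/mol against 0.6 kcal/mol in the median; whether either level is right in itself, these counts do not say.

This pair's own difference changes by 0.7 kcal/mol between the two settings, within the rule's 1.2 kcal/mol; the call is too close at B3LYP-D3(BJ)/def2-SVP; at B3LYP-D3(BJ)/def2-TZVP the lower reaction energy belongs to the dimethylcarbamoyl member.

How often such an estimate holds was counted on some computed cases of the class; for further cases it may hold less often.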